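Which bonds have to be made and broken in `CCC[C@@H:2]1[CH2:8][O:5][C:6]1=O>>CCC[CH:2]=[C:6]=O.[CH2:8]=[O:5]`?

The step drawn here, read from left to right, is a [2+2] cycloreversion of a beta-lactone to a ketene and a carbonyl compound.

C2-C8 and O5-C6 break. No pair of atoms that stands apart in the reactant is joined in the products. C2-C6 rises to a double bond, and C8-O5 rises to a double bond.

What are the molecules on the two sides? The left side holds one molecule, a four-membered lactone. Its ring runs through C2, C8, O5 and C6. The right side holds two molecules: the ketene, with C2 and C6 in its carbon-carbon double bond, and formaldehyde, made up of C8 and O5.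

What sits at the reacting atoms? In the lactone, C2 bears the propyl chain and one hydrogen and is a stereocentre; in the ketene that stereocentre is gone. C8 is a methylene carbon, and it becomes the carbon of formaldehyde. C6 carries the carbonyl oxygen outside the ring.

Each reaction energy is taken between the separate, relaxed molecules of the two sides; one set of geometries, optimised at B3LYP-D3(BJ)/def2-SVP, serves both levels; electronic energies in the gas phase are used throughout.

At B3LYP/def2-SVP this step's reaction energy is 34.5 kcal/mol; at B3LYP-D3(BJ)/def2-SVP it is 37.7 kcal/mol, a shift of +3.2 kcal/mol.

In this class, with 167 steps counted, the same change of level shifts the reaction energy by +5.4 kcal/mol in the median, by +3.8 kcal/mol to +6.6 kcal/mol in eight of ten; this step, one of those counted, lies under that span.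

Given a further step of the class, the estimate of the reaction energy at B3LYP-D3(BJ)/def2-SVP is the value at B3LYP/def2-SVP plus 5.4 kcal/mol, with a margin of 1.6 kcal/mol, as far as that span reaches from the median; the margin tells how well the one level can stand in for the other in this class, not how accurate either is.

Worked on this step, 34.5 kcal/mol plus 5.4 kcal/mol makes 39.9 kcal/mol; the value computed at B3LYP-D3(BJ)/def2-SVP is 37.7 kcal/mol; the difference, 2.2 kcal/mol, is outside the margin.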